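B: What does this step cost: `[C@@H:3]1(c2ccccc2F)n2c(NC(=O)C1)ccn2.[O:6][N:9]1C(c2c(cccc2)C1=O)=O>>[C:3]1(CC(=O)Nc2ccnn12)c1ccccc1F.[OH:6][N:9]1C(=O)c2ccccc2C1=O`?

A: In kind, the step is a hydrogen atom transfer to the phthalimide N-oxyl radical.

B: Which bonds have to change?

A: C3-H3 breaks and H3-O6 forms. In the products C3 is drawn as a carbon radical and O6 carries the former H3.

B: What stands around the reacting atoms?

A: C3 carries H3, the benzene ring with its fluorine, a ring nitrogen and a methylene group. The substrate holds a five-membered ring with two adjacent nitrogens, fused to a six-membered ring that carries a carbonyl group. The phthalimide oxyl has a five-membered ring with two carbonyl groups. O6 sits on N9, the ring nitrogen between those carbonyl groups.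

B: Then two questions are open. How far has H3 moved from C3 towards O6 at the saddle point, and does N9-O6 respond at all?

A: Take the reference lengths. The computation returns C3-H3 measuring 1.09 Å at the reactant end, and beside it H3-O6 at 0.99 Å at the path's end. The saddle point shows an H3-O6 distance of 1.22 Å and C3-H3 at 1.33 Å at the saddle.

B: And N9-O6, drawn as a single bond on both sides?

A: The optimised structures give N9-O6 of length 1.25 Å at the reactant end, N9-O6 at 1.32 Å in the transition structure and N9-O6 at 1.36 Å at the product end.

B: Now the height. What does the calculation say?

A: For the energies, the scale is gas-phase electronic energy, from the two partners' complex. OrbMol v2 (a neural network potential) provided both energies and geometries. The potential was fitted to ωB97M-V with def2-TZVPD. A small network taught on like steps at the potential's target DFT level adjusted the electronic energies and left the geometries unchanged. This step has an activation barrier of 23.1 kcal/mol. Only one starting arrangement and conformer of the partners was followed.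

B: And the balance between the two sides?

A: The step comes with a reaction energy of 1.9 kcal/mol between the path's two minima, with the products still together as one complex. Zero-point energy is missing from the electronic energies, and a hydrogen moves in this step. The drawing leaves out a hydrogen bond from the former H3 to a ring nitrogen (two bonds from C3), present at the end.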